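`CC(C)/[CH:3]=[S+:2]/[O-:1].C[Si](C)(C)[C:5]#[CH:7]`

An isopropyl group sits on C3 of the sulfine and a trimethylsilyl group on C5 of the alkyne: `CC(C)/[CH:3]=[S+:2]/[O-:1].C[Si](C)(C)[C:5]#[CH:7]>>CC(C)[C@H:3]1[S:2][O:1][CH:7]=[C:5]1[Si](C)(C)C`. As drawn, from left to right, this step is a 1,3-dipolar cycloaddition of a sulfine (a thiocarbonyl oxide) to an alkyne.

In the sulfine `CC(C)/[CH:3]=[S+:2]/[O-:1]`, C3 carries the isopropyl group and one hydrogen and is drawn with a double bond to S2. The atom next to C3 in that group is a branching carbon with two methyl groups. S2 is the middle atom of the chain C3, S2, O1 and bears a formal positive charge. O1 is bonded to S2 alone and bears a formal negative charge. The two ends of the chain are therefore C3 and O1. The alkyne `[CH:7]#[C:5][Si](C)(C)C` has a triple bond between C5 and C7. C5 carries the silicon of the trimethylsilyl group, and that silicon bears three methyl groups. C7 is the terminal carbon and carries one hydrogen. Two bonds form, each joining an end of the chain to an alkyne carbon. C3-C5 forms between the carbon with the isopropyl group and the carbon with the silicon. O1-C7 forms between the oxygen and the carbon with the hydrogen. C3-S2 drops to a single bond, and C5-C7 drops to a double bond. The product `CC(C)[C@H:3]1[S:2][O:1][CH:7]=[C:5]1[Si](C)(C)C` is drawn with a new five-membered ring of C3, S2, O1, C7 and C5, and the formal charges on S2 and O1 are gone. C3 is now a stereocentre bearing its hydrogen, the isopropyl group, S2 and C5.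

On geometries from B3LYP-D3(BJ)/def2-SVP throughout: electronic energies in the gas phase, with barriers from the separated molecules. From M06-2X/def2-TZVP to ωB97M-V/def2-TZVP this step's barrier goes from 20.7 kcal/mol to 20.6 kcal/mol: by -0.1 kcal/mol. For that change the class's median is -0.5 kcal/mol over 511 steps computed alike; eight of ten lie between -1.1 kcal/mol and +0.2 kcal/mol; this step lies inside that span. The class's median move, -0.5 kcal/mol, is small: what counts on a next step of this class computed alike is the allowance: the barrier at M06-2X/def2-TZVP with the median added came within 0.7 kcal/mol of the barrier at ωB97M-V/def2-TZVP in eight of ten or more of these steps. This step's own sum, 20.2 kcal/mol, misses its barrier at ωB97M-V/def2-TZVP by 0.4 kcal/mol: within the allowance.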